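Five rings make up this case, and each can be read from its groups before any energy is considered. The methoxy member, `CO[C@H:5]1[CH2:8][C:6](C(F)(F)F)=[N:7]1`, is a four-membered ring of three carbons and one nitrogen. C6 carries the trifluoromethyl group and a double bond to N7; C8 is a methylene group lying between C6 and C5; C5 carries one hydrogen and the methoxy group, and it is bonded to N7. Drawn with its labels, the reaction of this member is `CO[C@H:5]1[CH2:8][C:6](C(F)(F)F)=[N:7]1>>CO/[CH:5]=[N:7]/[C:6](C(F)(F)F)=[CH2:8]`. C8-C5 breaks, and the ring opens to a chain. In the same step C8-C6 rises to a double bond, N7-C5 rises to a double bond, and C6-N7 drops to a single bond. In the open chain, `[CH2:8]=[C:6](/[N:7]=[CH:5]/OC)C(F)(F)F`, N7 stands between C5 and C6, and C6 bears the trifluoromethyl group and the methylene end. The other four members are drawn with the same labels and the same bond changes.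

What differs from member to member is the group on C5. That group stands directly on one end of the bond that breaks, while C6 and its trifluoromethyl group stay the same throughout. Two members place a heteroatom directly on C5: the methoxy member, through oxygen, and the fluoro member, `F[C@@H:5]1[CH2:8][C:6](C(F)(F)F)=[N:7]1`, through fluorine. Three members place a carbon there. In the ethyl member, `CC[C@@H:5]1[CH2:8][C:6](C(F)(F)F)=[N:7]1`, that carbon belongs to a saturated chain of two carbons. In the 4-methoxyphenyl member, `COc1ccc([C@@H:5]2[CH2:8][C:6](C(F)(F)F)=[N:7]2)cc1`, and the 4-(methoxycarbonyl)phenyl member, `COC(=O)c1ccc([C@@H:5]2[CH2:8][C:6](C(F)(F)F)=[N:7]2)cc1`, it belongs to a benzene ring, which bears a methoxy group or an ester group at the ring carbon opposite the one bonded to C5.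

Three questions stand open for these five rings. How high is the barrier to opening, and how widely does it differ across the groups on C5? How far has the breaking bond come at the saddle point? Which other quantity changes from member to member along with the barrier?

For the heights that come next, energies are given in electronic energy at ωB97M-V/def2-TZVP//B3LYP-D3(BJ)/def2-SVP in the gas phase, unless something else is named, and a barrier is counted from the reactant at its lowest located minimum. Across the five openings, the lowest barrier in electronic energy above the reactant at its lowest located minimum at ωB97M-V/def2-TZVP//B3LYP-D3(BJ)/def2-SVP in the gas phase in the series is 24.7 kcal/mol, for the methoxy member. Set against it, the highest barrier in electronic energy above the reactant at its lowest located minimum at ωB97M-V/def2-TZVP//B3LYP-D3(BJ)/def2-SVP in the gas phase in the series is 34.2 kcal/mol, for the ethyl member. The spread of the series amounts to a range of 9.5 kcal/mol between the lowest and the highest value of the barrier in electronic energy above the reactant at its lowest located minimum at ωB97M-V/def2-TZVP//B3LYP-D3(BJ)/def2-SVP in the gas phase in the series. For comparison, the corresponding spread is a range of 9.6 kcal/mol between the lowest and the highest value of the barrier in electronic energy above the reactant at its lowest located minimum at B3LYP-D3(BJ)/def2-SVP in the gas phase in the series. Two of the remaining members can be placed side by side: the barrier in electronic energy above the reactant at its lowest located minimum at ωB97M-V/def2-TZVP//B3LYP-D3(BJ)/def2-SVP in the gas phase for the 4-(methoxycarbonyl)phenyl member, 30.5 kcal/mol, and that for the fluoro member, 29.6 kcal/mol, are about the same. The ring that remains has a barrier of 28.6 kcal/mol in electronic energy above the reactant at its lowest located minimum at ωB97M-V/def2-TZVP//B3LYP-D3(BJ)/def2-SVP in the gas phase for the 4-methoxyphenyl member.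

Attention now turns to the saddle point itself. To describe the breaking bond there, by bond order is meant the Wiberg bond order in the IAO basis, at B3LYP-D3(BJ)/def2-SVP. Where along the path does the saddle point stand? The transition state is central in all five members. How far has C8-C5 come at that point? For the two rings with a heteroatom on C5, C8-C5 has covered 45% of the way to its product bond order at the transition state of the methoxy member, and C8-C5 has covered 46% of the way to its product bond order at the transition state of the fluoro member. For the three rings with a carbon on C5, C8-C5 has covered 44% of the way to its product bond order at the transition state of the 4-methoxyphenyl member, C8-C5 has covered 44% of the way to its product bond order at the transition state of the ethyl member, and C8-C5 has covered 44% of the way to its product bond order at the transition state of the 4-(methoxycarbonyl)phenyl member.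

Each ring can also be set against its open chain; in rising order of the reaction energy in electronic energy between the separate, relaxed molecules of the two sides at ωB97M-V/def2-TZVP//B3LYP-D3(BJ)/def2-SVP in the gas phase: the methoxy member, -15.1 kcal/mol; the 4-methoxyphenyl member, -9.2 kcal/mol, and the fluoro member, -8.8 kcal/mol, about the same; the 4-(methoxycarbonyl)phenyl member, -7.6 kcal/mol; the ethyl member, -6.0 kcal/mol. Does the reaction energy go along with the barrier here? Among the five members, in every pair that differs in both, the lower barrier in electronic energy above the reactant at its lowest located minimum at ωB97M-V/def2-TZVP//B3LYP-D3(BJ)/def2-SVP in the gas phase goes with the lower reaction energy between the separate, relaxed molecules of the two sides. The remaining quantity is a distance in the optimised saddle points. Three of the rings have C8-C5 at 2.04 Å at the transition state of the methoxy member, C8-C5 at 2.08 Å at the transition state of the 4-methoxyphenyl member and C8-C5 at 2.11 Å at the transition state of the ethyl member. The other two have C8-C5 at 2.09 Å at the transition state of the 4-(methoxycarbonyl)phenyl member and C8-C5 at 2.06 Å at the transition state of the fluoro member. And the C8-C5 distances at the transition state? Among the five members, in every pair that differs in both, the lower barrier in electronic energy above the reactant at its lowest located minimum at ωB97M-V/def2-TZVP//B3LYP-D3(BJ)/def2-SVP in the gas phase goes with the shorter C8-C5 distance at the transition state; in four further pairs the barrier differs though that distance does not.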